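`c1cc([SiH2:6][CH2:9][C:1]#[N:3])ccn1`

Look at what has to happen here: Si6-N3 forms and Si6-C9 breaks, and you can read both off the drawing, `c1cc([SiH2:6][CH2:9][C:1]#[N:3])ccn1>>c1cc([SiH2:6][N:3]=[C:1]=[CH2:9])ccn1`. As drawn, from left to right, this step is a 1,3 shift of silicon from carbon to nitrogen in alpha-silyl nitriles. What do you see in the reactant? Silicon carries two hydrogens and the pyridine ring, and its fourth bond goes to the methylene carbon C9. C9 is joined to C1, and C1 is tied to N3 by a triple bond. And in the product? Silicon is bonded to N3, and C1 has a double bond on each side. So C9-C1 rises to a double bond, and C1-N3 is drawn double where it was triple.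

The saddle point between these structures and the minima on both sides were optimised at B3LYP-D3(BJ)/def2-SVP; every other level you meet here is a single point on those structures. How high is the barrier at the geometry's own level, and how far does the number differ from level to level? Here the level is B3LYP-D3(BJ)/def2-SVP in the gas phase, energies are told in electronic energy and a barrier is measured from the reactant at its lowest located minimum, save where something else is named. For this silicon shift the calculation gives a 54.8 kcal/mol barrier at B3LYP-D3(BJ)/def2-SVP in the gas phase, in electronic energy, above the reactant at its lowest located minimum. Begin the tour with the level whose name starts like the geometry's own, where you find a 53.8 kcal/mol barrier at B3LYP/6-31G(d)//B3LYP-D3(BJ)/def2-SVP in the gas phase, in electronic energy, above the reactant at its lowest located minimum. Keep the basis set of the geometry's level and change the name in front, and the result is a 53.2 kcal/mol barrier at PBE0-D3(BJ)/def2-SVP//B3LYP-D3(BJ)/def2-SVP in the gas phase, in electronic energy, above the reactant at its lowest located minimum. Two levels with new names and new basis sets remain. One of them yields a 53.4 kcal/mol barrier at M06-2X/6-311+G(d,p)//B3LYP-D3(BJ)/def2-SVP in the gas phase, in electronic energy, above the reactant at its lowest located minimum. The other yields a 53.7 kcal/mol barrier at ωB97X-D/def2-TZVP//B3LYP-D3(BJ)/def2-SVP in the gas phase, in electronic energy, above the reactant at its lowest located minimum.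

What about the reaction energies? Take the levels in the same order. You start from a reaction energy of 8.6 kcal/mol at B3LYP-D3(BJ)/def2-SVP in the gas phase, in electronic energy, between the reactant and the product, each at its lowest located minimum. Next comes a reaction energy of 9.5 kcal/mol at B3LYP/6-31G(d)//B3LYP-D3(BJ)/def2-SVP in the gas phase, in electronic energy, between the reactant and the product, each at its lowest located minimum. Then you have a reaction energy of 9.4 kcal/mol at PBE0-D3(BJ)/def2-SVP//B3LYP-D3(BJ)/def2-SVP in the gas phase, in electronic energy, between the reactant and the product, each at its lowest located minimum. After that stands a reaction energy of 11.3 kcal/mol at M06-2X/6-311+G(d,p)//B3LYP-D3(BJ)/def2-SVP in the gas phase, in electronic energy, between the reactant and the product, each at its lowest located minimum. The tour ends with a reaction energy of 9.8 kcal/mol at ωB97X-D/def2-TZVP//B3LYP-D3(BJ)/def2-SVP in the gas phase, in electronic energy, between the reactant and the product, each at its lowest located minimum.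

Now set each barrier beside the one from the geometry's own level. Going from B3LYP-D3(BJ)/def2-SVP to B3LYP/6-31G(d)//B3LYP-D3(BJ)/def2-SVP, in electronic energy in the gas phase, moves the barrier, counted from the reactant at its lowest located minimum, by 1.0 kcal/mol: the two values count as about the same. Next in line, going from B3LYP-D3(BJ)/def2-SVP to PBE0-D3(BJ)/def2-SVP//B3LYP-D3(BJ)/def2-SVP, in electronic energy in the gas phase, lowers the barrier, counted from the reactant at its lowest located minimum, by 1.6 kcal/mol. For the third level, going from B3LYP-D3(BJ)/def2-SVP to M06-2X/6-311+G(d,p)//B3LYP-D3(BJ)/def2-SVP, in electronic energy in the gas phase, lowers the barrier, counted from the reactant at its lowest located minimum, by 1.4 kcal/mol. To close, going from B3LYP-D3(BJ)/def2-SVP to ωB97X-D/def2-TZVP//B3LYP-D3(BJ)/def2-SVP, in electronic energy in the gas phase, lowers the barrier, counted from the reactant at its lowest located minimum, by 1.1 kcal/mol.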